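At the reactant end of the path, before any bond has started to change, there is one open-chain molecule, and the step as drawn carries it into a ring: `COC(=O)[C:2](/[CH:9]=[CH:1]/c1cccc(F)c1)=[N+:5]=[N-:7]>>COC(=O)[C:2]1=[CH:9][C@@H:1](c2cccc(F)c2)[N:7]=[N:5]1`. The step drawn here, read from left to right, is a 1,5-electrocyclisation of a vinyldiazo compound to a 3H-pyrazole.

What is the molecule at that end? It is a methyl ester whose alpha carbon, C2, carries a diazo group. N5 is the inner nitrogen of that group, bonded to C2, and N7 is the terminal nitrogen. As drawn, N5 bears the positive formal charge and N7 the negative one. C2 also carries a vinyl unit: C9 is bonded to C2, and a double bond joins C9 to C1.

What stands on the reacting atoms? C2 bears the ester group. C9 bears one hydrogen. C1 bears one hydrogen and an aryl group, a phenyl ring with a fluorine in the meta position relative to the ring carbon attached to C1. N7 bears no substituent, and N5 has only C2 and N7 as neighbours.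

Which bonds change? One new bond appears: C1-N7 forms, and it joins the far end of the vinyl unit to the terminal nitrogen. C1-C9 drops to a single bond. C9-C2 rises to a double bond. C2-N5 drops to a single bond. N5-N7 is drawn as a double bond in both structures. No atom enters or leaves, and the reactant and the product are isomers.

What stands at the product end? The product is a five-membered ring of three carbons and two nitrogens. Going round it, the ring atoms are C2, C9, C1, N7 and N5. C2 still bears the ester group and is now a ring carbon bonded to N5. C1 has four single bonds, to C9, N7, its hydrogen and the aryl group, and it is drawn as a stereocentre. The formal charges of the diazo group are gone from the drawing.

How far a bond has come means the share that it has made of its change in Wiberg bond order between the path's two ends; energies are electronic, at B3LYP-D3(BJ)/def2-SVP, in the gas phase, counted from the minimum at the reactant end of the path. The step has a barrier of 27.9 kcal/mol and a reaction energy of +8.0 kcal/mol. The saddle point has C1-N7 at 2.16 Å (bond order 0.43). 40%: so far the forming bond has come at the saddle point; over 58 steps of the class, computed alike, the median is 41%, and the middle eight tenths run from 38% to 43%: this step lies inside that span. Up to a reaction energy of -2.4 kcal/mol, their median, these steps make up the half with the lower reaction energies, with saddle points at a median of 40%; the other half at 42%: in this class the bonds have come less far at the saddle points of the steps with the lower reaction energies; this step is of the half with the higher reaction energies. Three classes, computed alike and ordered by their median reaction energies, each with that median and, behind it, the median of how far the bonds have come at its saddle points: a 1,3-dipolar cycloaddition of a nitrile oxide to an alkene, 1,461 steps: -34.6 kcal/mol, 26%; a [2+2] cycloaddition of two ketenes to a 4-alkylidene beta-lactone (the diketene type), 251 steps: -30.8 kcal/mol, 33%; this step's class, 58 steps: -2.4 kcal/mol, 41%. On a next step of this step's class allow for 3 points to either side of the class's median: eight of ten or more of its steps lie within that; less far the lower that next step's reaction energy. On the same geometries the more reliable ωB97M-V/def2-TZVP gives this step a reaction energy of -2.1 kcal/mol. Whether the step is uphill or downhill therefore depends on the level. At ωB97M-V/def2-TZVP the median reaction energy for this step's class would be about -9 kcal/mol in place of -2.4 kcal/mol. At ωB97M-V/def2-TZVP the median reaction energy for the 1,3-dipolar cycloaddition of a nitrile oxide to an alkene would be about -45 kcal/mol in place of -34.6 kcal/mol.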